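In `C[N:1](O)[C:3](=[O:4])[CH:6](O)CO>>[O+:4]#[C-:3].C[N:1](O)[CH:6](O)CO`, C6-N1 has to form, and C6-C3 and N1-C3 have to break. A class means here the same pattern of bonds that form, break or change their order, between the same elements; its members are steps of two public data sets, computed anew. The reactant is a single open-chain molecule, an amide with three carbons in its acid part. The drawn structure has no ring and no formal charge. Its nitrogen, N1, carries a methyl group, a hydroxy group and the carbonyl carbon C3. C3 is bonded to N1, to C6 and, by a double bond, to the carbonyl oxygen O4. C6 carries C3, one hydrogen, a hydroxy group and a hydroxymethyl group. Read along its backbone, the reactant runs from the methyl carbon through N1, C3 and C6 to the hydroxymethyl carbon. C3 is the atom common to both bonds that break, and its two neighbours in the backbone, N1 and C6, are the atoms that the new bond joins. The step therefore takes C3 and O4 out of the backbone as one unit. The methyl and hydroxy groups on N1 and the hydrogen, hydroxy and hydroxymethyl groups on C6 stay in place as drawn. At the saddle point, N1, C3 and C6 form a three-membered ring, and C3-O4 lies outside it. Two molecules result. One is carbon monoxide, in which C3-O4 rises to a triple bond, with a formal negative charge on C3 and a formal positive charge on O4. In the other, N1 and C6 are now bonded directly to each other.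

Gas phase, electronic energies, barriers from the minimum at the reactant end of the path; the geometries come from B3LYP-D3(BJ)/def2-SVP. This step's barrier reads 85.0 kcal/mol at M06-2X/def2-TZVP and 83.8 kcal/mol at ωB97M-V/def2-TZVP, a move by -1.2 kcal/mol. Among the 58 steps of its class computed alike the median move is +0.1 kcal/mol; between -0.9 kcal/mol and +0.8 kcal/mol lie eight of ten: this step lies under the lower end of that span. The class's median move, +0.1 kcal/mol, is small: what counts on a next step of this class computed alike is the allowance: the barrier at M06-2X/def2-TZVP with the median added came within 1.0 kcal/mol of the barrier at ωB97M-V/def2-TZVP in eight of ten or more of these steps. For this step the sum did not come within the allowance: 85.1 kcal/mol, 1.3 kcal/mol from its barrier at ωB97M-V/def2-TZVP; with nothing added the two barriers lie 1.2 kcal/mol apart; this step is one of the 58 steps counted.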